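The bonds to be made in `C[N-:6][N+:9]#[C:4]C(F)(F)F.C[CH:2]=[CH2:8]>>C[N:6]1[N:9]=[C:4](C(F)(F)F)[C@@H:2](C)[CH2:8]1` are C4-C2 and N6-C8, and no bond breaks outright. As drawn, from left to right, this step is a 1,3-dipolar cycloaddition of a nitrile imine to an alkene. The nitrile imine `C[N-:6][N+:9]#[C:4]C(F)(F)F` supplies three reacting atoms in a chain: N6, N9 and C4. N6 carries a methyl group and the formal negative charge. N9 carries the formal positive charge and is joined to N6 by a single bond and to C4 by a triple bond. C4 carries the trifluoromethyl group. The alkene `C[CH:2]=[CH2:8]` is propene, and it supplies two reacting atoms. Its double bond C2-C8 joins C2, which carries a methyl group and one hydrogen, to C8, a methylene end with two hydrogens. As drawn, C4 pairs with the methyl-bearing C2, and N6 pairs with the methylene end C8. C4-N9 drops to a double bond. C2-C8 drops to a single bond. The single bond between N6 and N9 is drawn on both sides of the arrow. The product `C[C@H:2]1[CH2:8][N:6](C)[N:9]=[C:4]1C(F)(F)F` is a neutral molecule with a new ring of five atoms, and the two formal charges are gone. In that ring, N6 bears its methyl group and the new bond to C8, while C4 bears the trifluoromethyl group and the new bond to C2. C2 bears its methyl group and one hydrogen, and it is a stereocentre, drawn with one configuration. Gas phase, electronic energies, barriers from the separated molecules; the geometries come from B3LYP-D3(BJ)/def2-SVP. 9.3 kcal/mol at M06-2X/def2-TZVP, 7.8 kcal/mol at ωB97M-V/def2-TZVP: this step's barrier moves by -1.5 kcal/mol between the two. The class's own record, 173 steps computed alike: a median move of -1.2 kcal/mol, eight of ten from -1.7 kcal/mol to -0.7 kcal/mol: this step lies inside that span. A next step of this class computed alike: its barrier at M06-2X/def2-TZVP plus the class's median, give or take 0.5 kcal/mol, is what to expect at ωB97M-V/def2-TZVP: it held in eight of ten or more of these steps. For this step the sum is 8.1 kcal/mol and the barrier at ωB97M-V/def2-TZVP 7.8 kcal/mol: 0.3 kcal/mol apart, within the allowance; without the median added the miss is 1.5 kcal/mol; this step is itself among the 173 steps counted.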